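`COC(=O)OC[C@:5]1([N:4](C)C)[N:7]=[N:2]1`

On the carbon C5 of this molecule sit a dimethylamino group, bound through N4, and a methylene group that leads by way of an oxygen into a methyl carbonate: `COC(=O)OC[C@:5]1([N:4](C)C)[N:7]=[N:2]1`. The other two bonds of C5 go to N7 and N2, and these two nitrogens are joined to each other by a double bond, which closes a ring of three atoms. The step as drawn is `COC(=O)OC[C@:5]1([N:4](C)C)[N:7]=[N:2]1>>COC(=O)OC[C:5][N:4](C)C.[N:7]#[N:2]`. The step drawn here, read from left to right, is a loss of dinitrogen from a diazirine to a carbene.

C5 is the one carbon of the ring, and it carries four bonds and no hydrogen. N7 and N2 carry nothing beyond the ring bonds: neither has a substituent or a hydrogen. N4 bears two methyl groups and has C5 as its third neighbour. No formal charge is drawn on any atom of the molecule. Reading from left to right, two bonds break, C5-N7 and C5-N2, and this opens the ring. The N7-N2 bond rises to a triple bond, and those two nitrogens leave as a separate molecule, `N#N`. The C5-N4 bond is drawn as a single bond on both sides of the arrow. The carbonate arm, from the methylene group out to its terminal methyl, is unchanged as drawn, with its carbonyl group and its two single-bonded oxygens, and the two methyl groups on N4 also stay in place. In the product `COC(=O)OC[C:5][N:4](C)C`, C5 has two neighbours, N4 and the methylene carbon, and it is the carbene centre.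

Electronic energies in the gas phase, barriers from the reactant at its lowest located minimum; both levels on geometries from B3LYP-D3(BJ)/def2-SVP. 14.5 kcal/mol at B3LYP-D3(BJ)/def2-SVP, 11.7 kcal/mol at B3LYP-D3(BJ)/def2-TZVP: this step's barrier moves by -2.8 kcal/mol between the two. In its class, 56 steps computed alike, the same change comes to -4.4 kcal/mol in the median and to between -5.3 kcal/mol and -3.3 kcal/mol in eight of ten: this step lies over the upper end of that span. What to allow for on a next step of this class computed alike: 1.1 kcal/mol around the barrier at B3LYP-D3(BJ)/def2-SVP with the class's median added, as in eight of ten or more of these steps. This step's own sum, 10.1 kcal/mol, misses its barrier at B3LYP-D3(BJ)/def2-TZVP by 1.6 kcal/mol: more than the allowance; taken as it is, the barrier at B3LYP-D3(BJ)/def2-SVP misses that at B3LYP-D3(BJ)/def2-TZVP by 2.8 kcal/mol; this step is one of the 56 steps counted.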